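I start from the drawing: `Cl[C:13]1=[CH:2][CH2:4][CH2:5][CH:7]=[CH:10]1.Cl[C:3]#[CH:9]>>Cl[c:13]1[cH:2][cH:4][cH:5][cH:7][cH:10]1.Cl[CH:3]=[CH2:9]`. Partner A is `Cl[C:13]1=[CH:2][CH2:4][CH2:5][CH:7]=[CH:10]1`, which bears C2, C4, C5, C7, H5, C10, H4 and C13, and partner B is `[CH:9]#[C:3]Cl`, which bears C3 and C9. The ring of partner A has six atoms. Chlorine sits on C13, which is doubly bonded to C2. C4 and C5 are neighbouring saturated ring carbons, each with two hydrogens; C4 is joined to C2, and C5 is joined to C7. In partner B, chlorine sits on C3, and C9 carries a hydrogen. The products are `Clc1ccccc1` and `C=CCl`.

The step drawn here, read from left to right, is a transfer of two hydrogens from a cyclohexadiene to an alkyne, drawn as one step.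

What has to change? I list it. Two bonds form: H4-C9 and H5-C3. Two bonds break: H4-C4 and C5-H5. H4 moves from C4 to C9, the carbon that bears hydrogen. H5 moves from C5 to C3, the carbon that bears chlorine. Do the two hydrogens travel in one stage, or does something stop in between? How far has each bond come at the saddle point? Which partner gives up electrons? What does the bending cost?

I take the saddle point now, which has a single imaginary frequency of 1083i cm-1. The optimised structure has lengths of 1.55 Å for H4-C9 and 1.52 Å for H5-C3 and 1.24 Å for H4-C4 and 1.23 Å for C5-H5 at the transition state. The two breaking bonds start with an H4-C4 distance of 1.10 Å at the reactant end of the path and a C5-H5 distance of 1.11 Å. The two forming bonds finish with an H4-C9 distance of 1.09 Å at the product end of the path and an H5-C3 distance of 1.09 Å.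

Next I want progress, and I fix the terms for it: the bond orders are of Wiberg's kind, in the IAO basis and the charges are IAO charges, at B3LYP-D3(BJ)/def2-SVP. On average the four forming and breaking bonds stand at 31% of their change in bond order at the transition state. I compare one hydrogen's two bonds: at the transition state, H4-C4 and H4-C9 are about equally far along. That places the point on the path: the saddle point is early. Now the question of stages. Along the path the bonds change in one stage. I look at the forming pair: along the path H4-C9 and H5-C3 change together. I look at the breaking pair: along the path H4-C4 and C5-H5 change together.

Now the electrons. In the calculation, partner A has given up 0.14 e of charge at the transition state, and partner B has taken up 0.14 e of charge at the transition state.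

I turn to energies. What follows is free energy (low modes after Grimme, 1 M) at PBE0-D3(BJ)/def2-SVP on geometries from B3LYP-D3(BJ)/def2-SVP in the gas phase, with each barrier counted from the complex of the two partners, wherever nothing else is named. What does it cost to bend each partner into shape? Here, the electronic distortion energy of partner A at B3LYP-D3(BJ)/def2-SVP in the gas phase, 20.5 kcal/mol, is larger than that of partner B, 15.2 kcal/mol. I put the parts next to each other: the 20.5 kcal/mol of electronic energy to distort partner A, the 15.2 kcal/mol of electronic energy to distort partner B and the electronic interaction energy of -13.8 kcal/mol between them add up to the barrier of 21.9 kcal/mol in electronic energy above the separated molecules at B3LYP-D3(BJ)/def2-SVP in the gas phase.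

How high is the climb from the complex? I find a 21.9 kcal/mol barrier at PBE0-D3(BJ)/def2-SVP//B3LYP-D3(BJ)/def2-SVP in the gas phase, in free energy (low modes after Grimme, 1 M), above the complex of the two partners.

Where does the step end? It ends with a reaction energy of -60.9 kcal/mol at PBE0-D3(BJ)/def2-SVP//B3LYP-D3(BJ)/def2-SVP in the gas phase, in free energy (low modes after Grimme, 1 M), between the minima at the two ends of the path. With the geometries unchanged, a better level, ωB97M-V/def2-TZVP, gives this step an electronic barrier of 32.8 kcal/mol above the separated molecules.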